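`C1CC1[N+:4](=[CH2:8])[O-:3].CN(C)[CH:7]=[CH2:9]`

Two new bonds have to be made in this step, C8-C9 and O3-C7: `C1CC1[N+:4](=[CH2:8])[O-:3].CN(C)[CH:7]=[CH2:9]>>CN(C)[C@H:7]1[O:3][N:4](C2CC2)[CH2:8][CH2:9]1`.

What else changes in the drawing? No bond is drawn as broken. C8-N4 drops to a single bond, and C9-C7 drops to a single bond. N4 keeps its cyclopropyl group and C7 keeps its dimethylamino group. O3 stays bonded to N4, so the product holds a ring of five atoms: O3, N4, C8, C9 and C7.

The step drawn here, read from left to right, is a 1,3-dipolar cycloaddition of a nitrone to an alkene.

Where does the energy come from, then? The saddle point and the minima on both sides were optimised at B3LYP-D3(BJ)/def2-SVP, and at that saddle point the reacting atoms form a ring of five atoms, with the endo shape. Each other level is a single point on those geometries. Two things stay open. How high is the barrier at the geometry's own level? And how far does the number differ at the other levels?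

The setting, unless another is named: electronic energy, B3LYP-D3(BJ)/def2-SVP, the gas phase, with a barrier measured from the separated molecules. The starting value for this step is a barrier that comes to 10.0 kcal/mol in electronic energy above the separated molecules at B3LYP-D3(BJ)/def2-SVP in the gas phase.

What do the other levels give for this saddle point? A change of functional brings a barrier that comes to 12.7 kcal/mol in electronic energy above the separated molecules at M06-2X/6-31G(d)//B3LYP-D3(BJ)/def2-SVP in the gas phase. With the basis set changed as well, the calculation arrives at a barrier that comes to 16.6 kcal/mol in electronic energy above the separated molecules at M06-2X/def2-TZVP//B3LYP-D3(BJ)/def2-SVP in the gas phase. A third functional then brings a barrier that comes to 15.7 kcal/mol in electronic energy above the separated molecules at ωB97X-D/def2-TZVP//B3LYP-D3(BJ)/def2-SVP in the gas phase.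

Now the reaction energies, taken in the same order of levels. The geometry's own level gives a reaction energy of -29.8 kcal/mol in electronic energy between the separate, relaxed molecules of the two sides at B3LYP-D3(BJ)/def2-SVP in the gas phase. Next stands a reaction energy of -41.0 kcal/mol in electronic energy between the separate, relaxed molecules of the two sides at M06-2X/6-31G(d)//B3LYP-D3(BJ)/def2-SVP in the gas phase. The third entry is a reaction energy of -32.9 kcal/mol in electronic energy between the separate, relaxed molecules of the two sides at M06-2X/def2-TZVP//B3LYP-D3(BJ)/def2-SVP in the gas phase. The last level gives a reaction energy of -31.7 kcal/mol in electronic energy between the separate, relaxed molecules of the two sides at ωB97X-D/def2-TZVP//B3LYP-D3(BJ)/def2-SVP in the gas phase.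

How large is each shift in the barrier, counted against the geometry's own level? Going from B3LYP-D3(BJ)/def2-SVP to M06-2X/6-31G(d)//B3LYP-D3(BJ)/def2-SVP, in electronic energy in the gas phase, raises the barrier, counted from the separated molecules, by 2.7 kcal/mol. In the next case, going from B3LYP-D3(BJ)/def2-SVP to M06-2X/def2-TZVP//B3LYP-D3(BJ)/def2-SVP, in electronic energy in the gas phase, raises the barrier, counted from the separated molecules, by 6.6 kcal/mol. Finally, going from B3LYP-D3(BJ)/def2-SVP to ωB97X-D/def2-TZVP//B3LYP-D3(BJ)/def2-SVP, in electronic energy in the gas phase, raises the barrier, counted from the separated molecules, by 5.7 kcal/mol.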